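One bond has to be made and two have to be broken in `CC[S:1]([CH2:2][CH3:7])=[N:6]C(=O)c1ccccc1>>[CH2:7]=[CH2:2].CC[S:1][NH:6]C(=O)c1ccccc1`: H7-N6 forms, H7-C7 breaks and C2-S1 breaks. Sulfur S1 carries two ethyl groups and a double bond to N6, and N6 carries the carbonyl carbon of a benzoyl group. One ethyl group is the reacting one: C2 is bonded to S1, C7 is its methyl end, and H7 is bonded to C7. S1-N6 drops to a single bond, C7-C2 rises to a double bond, and these two carbons leave as `[CH2:7]=[CH2:2]`. The rest of the molecule is `CC[S:1][NH:6]C(=O)c1ccccc1`, in which N6 holds the former H7.

As drawn, from left to right, this step is a syn elimination of a sulfilimine over five centres, the nitrogen taking the beta hydrogen, giving an alkene and a sulfenamide.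

The saddle point and the minima on both sides were optimised at B3LYP-D3(BJ)/def2-SVP, and every other level named below is a single point on those same structures. How high is the saddle point above the reactant? And what number comes out at a level other than the one that found the structures?

For the energies, unless something else is named, barriers are counted from the reactant at its lowest located minimum and given in electronic energy, in the gas phase, at B3LYP-D3(BJ)/def2-SVP. The saddle point of this step stands at a 26.9 kcal/mol barrier above the reactant at its lowest located minimum, in electronic energy at B3LYP-D3(BJ)/def2-SVP in the gas phase.

One functional can be exchanged for another on the same basis set. That single point gives a 28.5 kcal/mol barrier above the reactant at its lowest located minimum, in electronic energy at PBE0-D3(BJ)/def2-SVP//B3LYP-D3(BJ)/def2-SVP in the gas phase.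

Functional and basis set can also both be exchanged. The single point of that kind shows a 36.4 kcal/mol barrier above the reactant at its lowest located minimum, in electronic energy at ωB97M-V/def2-TZVP//B3LYP-D3(BJ)/def2-SVP in the gas phase.

What about the other end of the path, where the two products stand apart? The level of the geometry has a reaction energy that comes to 3.1 kcal/mol between the separate, relaxed molecules of the two sides, in electronic energy at B3LYP-D3(BJ)/def2-SVP in the gas phase. The single point with the second functional brings a reaction energy that comes to 7.5 kcal/mol between the separate, relaxed molecules of the two sides, in electronic energy at PBE0-D3(BJ)/def2-SVP//B3LYP-D3(BJ)/def2-SVP in the gas phase. For the third level, the calculation arrives at a reaction energy that comes to 6.5 kcal/mol between the separate, relaxed molecules of the two sides, in electronic energy at ωB97M-V/def2-TZVP//B3LYP-D3(BJ)/def2-SVP in the gas phase.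

Back to the saddle point: how far does each single point stand from the level of the geometry? With B3LYP-D3(BJ)/def2-SVP as the reference, PBE0-D3(BJ)/def2-SVP//B3LYP-D3(BJ)/def2-SVP gives a barrier, counted from the reactant at its lowest located minimum, that is 1.6 kcal/mol higher, in electronic energy in the gas phase. For the third level, with B3LYP-D3(BJ)/def2-SVP as the reference, ωB97M-V/def2-TZVP//B3LYP-D3(BJ)/def2-SVP gives a barrier, counted from the reactant at its lowest located minimum, that is 9.5 kcal/mol higher, in electronic energy in the gas phase.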